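`CCOc1cccc([C:7]#[N+:9][S-:3])c1.Br[C:8]#[CH:5]`

The bonds to be made and broken, named by the labels on C7, C8, S3 and C5, can be read from the drawn reaction: `CCOc1cccc([C:7]#[N+:9][S-:3])c1.Br[C:8]#[CH:5]>>CCOc1cccc(-[c:7]2[n:9][s:3][cH:5][c:8]2Br)c1`. As drawn, from left to right, this step is a 1,3-dipolar cycloaddition of a nitrile sulfide to an alkyne.

Two bonds have to be made, C7-C8 and S3-C5, and no bond in the drawing is cut outright. One molecule, `CCOc1cccc([C:7]#[N+:9][S-:3])c1`, carries the chain of C7, N9 and S3. C7 is drawn triple-bonded to N9, N9 bears a formal plus charge, and S3, at the end of the chain, bears a formal minus charge. C7 is attached to a benzene ring, and that ring has an ethoxy group on the carbon meta to the one holding C7. The other molecule, `Br[C:8]#[CH:5]`, is a two-carbon alkyne: C8 bears a bromine atom, C5 bears a hydrogen, and a triple bond joins the two carbons. The new bond C7-C8 joins the carbon holding the benzene ring to the carbon holding the bromine. The new bond S3-C5 joins the sulfur to the carbon holding the hydrogen. The triple bonds C7-N9 and C8-C5 both lose their triple character in this step. The product, `CCOc1cccc(-[c:7]2[n:9][s:3][cH:5][c:8]2Br)c1`, has a new five-membered ring, closed through C7, N9, S3, C5 and C8. In that ring C7 bears the ethoxy-substituted benzene ring, C8 the bromine and C5 the hydrogen, and N9 and S3 carry formal charges no longer.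

Barriers from the separated molecules, in electronic energy, in the gas phase, on geometries optimised at B3LYP-D3(BJ)/def2-SVP. The barrier of this step: 14.1 kcal/mol at M06-2X/def2-TZVP; 11.7 kcal/mol at ωB97M-V/def2-TZVP; the move, -2.4 kcal/mol. Among the 298 steps of its class computed alike the median move is -1.8 kcal/mol; between -2.5 kcal/mol and -1.2 kcal/mol lie eight of ten: this step lies inside that span. What to allow for on a next step of this class computed alike: 0.7 kcal/mol around the barrier at M06-2X/def2-TZVP with the class's median added, as in eight of ten or more of these steps. On this step itself 14.1 kcal/mol with the median added gives 12.3 kcal/mol, 0.6 kcal/mol from the 11.7 kcal/mol at ωB97M-V/def2-TZVP: within that allowance.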